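`CCC1=[C:9](C(=O)OC)[C@H:2]2[N:4]=[N:1][C@:6]1(C)[N:7]=[N:5]2`

The question: which bonds have to be made and broken, C6-N7 and N5-C2 among them, in `CCC1=[C:9](C(=O)OC)[C@H:2]2[N:4]=[N:1][C@:6]1(C)[N:7]=[N:5]2>>CCc1[c:6](C)[n:1][n:4][cH:2][c:9]1C(=O)OC.[N:5]#[N:7]`, and what sits at the reacting atoms?

The step drawn here, read from left to right, is a retro-Diels-Alder loss of dinitrogen from the bicyclic adduct of an azine and an alkyne.

The reactant `CCC1=[C:9](C(=O)OC)[C@H:2]2[N:4]=[N:1][C@:6]1(C)[N:7]=[N:5]2` is a bicyclic molecule with two bridgehead carbons, C2 and C6, linked by three bridges of two atoms each. One bridge is the nitrogen pair N4 and N1, drawn with a double bond, with N4 on C2 and N1 on C6. The second is the nitrogen pair N5 and N7, also drawn with a double bond, with N5 on C2 and N7 on C6. The third is a carbon-carbon double bond between C9, which is bonded to C2, and an unlabelled ring carbon, which is bonded to C6. C2 bears a hydrogen and C6 a methyl group. C9 bears the methyl ester group, and its unlabelled partner bears an ethyl group.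

Two bonds break, C6-N7 and N5-C2, and no bond forms between atoms that are unbonded in the reactant. This frees the N5 and N7 bridge as `[N:5]#[N:7]`, and N7-N5, drawn double in the reactant, is the triple bond of that molecule. The other product, `CCc1[c:6](C)[n:1][n:4][cH:2][c:9]1C(=O)OC`, is a pyridazine: a newly aromatic six-membered ring of C2, N4, N1, C6, the ethyl-bearing carbon and C9. In this ring C6-N1, C2-N4 and C2-C9 gain double-bond character, and N4-N1 loses its drawn double bond. C2 now bears one nitrogen, N4, and C6 one nitrogen, N1.

The two barriers told here count from the reactant at its lowest located minimum; in this class one molecule passes through the saddle point; all at B3LYP-D3(BJ)/def2-SVP, geometries and harmonic frequencies too, as an ideal gas at 298.15 K and 1 atm. The Gibbs free energy of activation is the electronic barrier plus the changes in zero-point energy and thermal enthalpy, plus the entropy term, which is minus the temperature times the change in entropy. For this step the calculation gives 1.3 kcal/mol in electronic energy and 0.5 kcal/mol in free energy: its correction is -0.8 kcal/mol. The class is counted over 53 steps: their median correction is -0.8 kcal/mol, and four in five of them fall between -1.0 kcal/mol and -0.7 kcal/mol; the step told here lies inside that range. An estimate for a further step of the class: its electronic barrier with 0.8 kcal/mol taken off, give or take 0.2 kcal/mol; at least four counted steps in five bear that out. 1.3 kcal/mol less 0.8 kcal/mol leaves 0.5 kcal/mol; computed: 0.5 kcal/mol; the gap, 0.0 kcal/mol, lies inside the margin.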